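Which transition state comes to the smaller barrier when `CC/[CH:4]=[CH:1]/[CH:7]=[CH2:5]` meets `N#C/[CH:2]=[CH:3]\C#N`, the exo one or the endo one?

What has to happen can be read from the drawn reaction, `CC/[CH:4]=[CH:1]/[CH:7]=[CH2:5].N#C/[CH:2]=[CH:3]\C#N>>CC[C@H:4]1[CH:1]=[CH:7][CH2:5][C@H:2](C#N)[C@@H:3]1C#N`. The diene has the ethyl group on C4 and a methylene end at C5, and the interior carbons C1 and C7 link its two double bonds. The other molecule carries one cyano group on C2 and one on C3, both on the same side of C2-C3. C5-C2 forms, and C4-C3 forms. C5-C7 drops to a single bond, C1-C4 drops to a single bond and C2-C3 drops to a single bond, while C7-C1 rises to a double bond. The result is a ring of six carbons, running C4, C1, C7, C5, C2, C3, with the ethyl group on C4 and the cyano groups on neighbouring atoms.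

Does the fork lie in the bonds? The list of changing bonds is the same on both paths, and on both the reacting atoms form a ring of six atoms at the transition state. The paths go by their names, exo and endo. They end in two products, `CC[C@H:4]1[CH:1]=[CH:7][CH2:5][C@H:2](C#N)[C@@H:3]1C#N` on the exo path and `CC[C@H:4]1[CH:1]=[CH:7][CH2:5][C@@H:2](C#N)[C@H:3]1C#N` on the endo path, with the same connections, the same drawn configuration at C4 and opposite drawn configurations at C2 and C3. Two things stay open: how the two new bonds stand at each transition state, and how high each barrier is.

Take the exo path. Which of its two new bonds is the shorter at the saddle point? C5-C2 at the exo transition state, 2.18 Å, is shorter than C4-C3, 2.34 Å.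

What does the same pair of bonds show on the endo path? C4-C3 at the endo transition state, 2.32 Å, is longer than C5-C2, 2.20 Å.

How do the two saddle points compare once bond orders enter as well? By bond order is meant the Wiberg bond order in the IAO basis, at B3LYP-D3(BJ)/def2-SVP. Side by side, the two paths are about the same in the C5-C2 distance, the C4-C3 distance, the mean share of their change in bond order that the two forming bonds have made and the synchronicity, all at the transition state. And where on the path do they stand? The transition state is early in both paths.

How high is each saddle point? What follows is electronic energy at ωB97M-V/def2-TZVP on geometries from B3LYP-D3(BJ)/def2-SVP in the gas phase wherever nothing else is named, with each barrier counted from the separated molecules. In the calculation, the barrier in electronic energy above the separated molecules at ωB97M-V/def2-TZVP//B3LYP-D3(BJ)/def2-SVP in the gas phase on the exo path, 15.6 kcal/mol, and that on the endo path, 15.3 kcal/mol, are about the same. Written as a gap, the barrier in electronic energy above the separated molecules at ωB97M-V/def2-TZVP//B3LYP-D3(BJ)/def2-SVP in the gas phase of the endo path and that of the exo path lie 0.3 kcal/mol apart, which counts as about the same.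

Can a verdict be drawn between the two? The endo path and the exo path lie too close to name a winner.

Do the two products stand apart in energy? The reaction energy in electronic energy between the separate, relaxed molecules of the two sides at ωB97M-V/def2-TZVP//B3LYP-D3(BJ)/def2-SVP in the gas phase on the exo path, -48.4 kcal/mol, and that on the endo path, -49.1 kcal/mol, are about the same.

And the barriers on the level of the geometries? The barrier in electronic energy above the separated molecules at B3LYP-D3(BJ)/def2-SVP in the gas phase on the exo path, 9.9 kcal/mol, and that on the endo path, 9.8 kcal/mol, are about the same.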